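The forecaster could see the drawn structures, the bonds that change and the setting of the calculation. No energy, no distance and no bond order was in view.

The reactant is `[H]/N=[C:4](N)/[CH:8]=[CH:3]\[O:1][CH3:6]`. It has a methoxy group on one end of a carbon-carbon double bond and an amidine carbon on the other end. The product side holds three molecules: `[CH2:6]=[O:1]`, `[H]/N=[CH:4]\N` and `[CH:3]#[CH:8]`. Read off the drawings, C4-H6 forms, C6-H6 breaks, C3-O1 breaks and C4-C8 breaks. C6-O1 rises to a double bond. The six reacting atoms H6, C6, O1, C3, C8 and C4 form a ring at the transition state.

The forecaster reasoned that two strong single bonds would have to be cleaved for a small return in new bonding. It thought that making a linear alkyne out of a cis alkene should add to the cost. In the forecaster's view the amidine unit would be a poor leaving fragment, and it expected no special stabilisation to pay for the break at C4-C8. The forecaster judged that the methyl hydrogen would get only a weak push from the neighbouring oxygen. A barrier above that of ordinary steps of this kind was what it expected. The forecaster argued that three separate products and an energy-costly overall change should give a fairly advanced transition state. It expected a clearly stretched C4-C8 and a moderately stretched C6-H6. On the position of the transition state the forecaster guessed central.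

Now the calculation, geometry first. The saddle point shows lengths of 1.24 Å for C4-H6 and 1.39 Å for C6-H6 and 1.87 Å for C3-O1 and 2.06 Å for C4-C8 at the transition state. For the hydrogen between its two carbons, C6-H6 at the transition state, 1.39 Å, is longer than C4-H6, 1.24 Å.

How much bonding is left in each of these contacts? One convention is needed here: by bond order is meant the Wiberg bond order in the IAO basis, by charge the IAO charge, at B3LYP-D3(BJ)/def2-SVP on the data set's geometries. The calculation gives a bond order of 0.55 for C4-H6 at the transition state and a bond order of 0.37 for C6-H6. For the carbon-oxygen and the carbon-carbon contact it gives a bond order of 0.45 for C3-O1 and a bond order of 0.38 for C4-C8. The remaining ring bonds show a bond order of 1.40 for C6-O1 and a bond order of 2.38 for C3-C8. On how far the changes have come: the four forming and breaking bonds have made 60% of their change in bond order on average. Among the single bonds, C4-C8 and C4-H6 are about equally far along at the transition state, and C4-H6 and C3-O1 are about equally far along at the transition state.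

The charges at the two ends of the breaking carbon-carbon bond come out as C4 with a charge of 0.23 e at the transition state and C8 with a charge of -0.25 e. The moving hydrogen appears as H6 with a charge of 0.14 e.

What does the step cost? For what comes next, energies are given in electronic energy at B3LYP-D3/TZVP in the gas phase, unless something else is named, and a barrier is counted from the reactant as the data set optimised it on its own. The energies are the RGD1 data set's own, at B3LYP-D3/TZVP; the set assigned the saddle point to this reaction with a trained classifier and reports no path followed from it at a DFT level; bond orders and charges are ours, at B3LYP-D3(BJ)/def2-SVP on the data set's geometries. The calculation gives a barrier of 111.7 kcal/mol in electronic energy at B3LYP-D3/TZVP in the gas phase (above the reactant as the data set optimised it on its own). For the balance of the two sides it gives a reaction energy of 57.2 kcal/mol in electronic energy at B3LYP-D3/TZVP in the gas phase (between the molecules of the two sides, each as the data set optimised it on its own). For the back reaction of the three fragments it gives a 54.5 kcal/mol reverse barrier in electronic energy at B3LYP-D3/TZVP in the gas phase (above the separate products, each as the data set optimised it on its own).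

That leaves the guesses, item by item. On the carbon-hydrogen bond at the methyl group: the blind forecast of 1.38 Å for C6-H6 at the transition state came out 0.01 Å too short, which counts as a hit. On the carbon-carbon bond at the amidine carbon: the forecast of 2.10 Å for C4-C8 came out 0.04 Å too long, which counts as a hit. On the position of the saddle point: the blind forecast that the transition state would be central does not hold: this is a late transition state. On the height of the climb: the blind forecast of 63.0 kcal/mol for the barrier in electronic energy at B3LYP-D3/TZVP in the gas phase (above the reactant as the data set optimised it on its own) came out 48.7 kcal/mol too low.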